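Look at the two structures with me, and begin where the forecaster began. The forecaster thought of an acyl transfer from nitrogen to oxygen, tied to a ring closure. You can read the bookkeeping off the drawings yourself. The reactant is `C[N:1](C[CH:7]=[O:4])[CH:3]=O` and the product is `C[N:1]1C[CH:7]1[O:4][CH:3]=O`. The formyl carbon C3 sits on the nitrogen N1 in the reactant and on the oxygen O4 in the product. N1 carries a methyl group and a methylene group, and that methylene leads on to the aldehyde carbon C7. In the product N1, the methylene carbon and C7 make up a ring of three atoms. Which bonds must change? N1-C7 forms, C3-O4 forms, N1-C3 breaks, and C7-O4 drops to a single bond.

How costly did that seem? The forecaster reasoned that the amide bond is strengthened by delocalisation of the nitrogen lone pair into the formyl group, and that this stabilisation would be given up along the way. It reasoned that four reacting atoms in a small cyclic array would give poor orbital alignment for both attacks. The methyl group on the nitrogen was thought to add some nucleophilicity, but the forecaster judged that this could not pay for the geometric penalty. A costly climb was therefore expected.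

And the look of the saddle point? The forecaster argued that the product, with its small ring and with a formate ester in place of the amide, should lie above the reactant in energy. From an energy-consuming step it inferred that the transition state should resemble the product. The amide bond was expected to be largely broken there, and the new ring bond was expected to be on its way yet still stretched beyond a normal single bond. The breaking bond was guessed to be the more stretched of the two.

Now to the optimised saddle point. The reacting atoms N1, C3, O4 and C7 form a ring of four atoms there. Take the ring-closing bond to begin with. The geometry has N1-C7 measuring 1.53 Å at the transition state, and for scale you may set beside it N1-C7 measuring 1.43 Å at the product end of the path. The blind forecast of 1.85 Å for N1-C7 at the transition state came out 0.32 Å too long.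

What about the amide bond? It starts as N1-C3 measuring 1.37 Å at the reactant end of the path, and at the top of the path you find N1-C3 measuring 1.66 Å at the transition state. On that distance, the forecast of 2.00 Å for N1-C3 came out 0.34 Å too long. The remaining new bond appears as C3-O4 measuring 1.82 Å.

Lengths are one gauge of a bond, and bond orders are another. A word on definitions is due here: charges are IAO charges and bond orders are Wiberg bond orders in the IAO basis, at B3LYP-D3(BJ)/def2-SVP. With that settled, how far has each bond come? N1-C7 has covered 78% of the way to its product bond order at the transition state. N1-C3 has covered 46% of the way to its product bond order, and C3-O4 has covered 41% of the way to its product bond order. As for the sequence, along the path C3-O4 lags behind N1-C7, while along the path N1-C3 and C3-O4 change together. You can also take all of them at once: the three forming and breaking bonds have made 55% of their change in bond order on average at the transition state. That brings us to the place of the saddle point on the path, where the blind forecast that the transition state would be late does not hold: this is a central transition state.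

The energies are left. You need the convention for them: the level is ωB97M-V/def2-TZVP//B3LYP-D3(BJ)/def2-SVP in the gas phase and the energies are given in electronic energy, unless something else is named; a barrier is counted from the minimum at the reactant end of the path. Where does the product end up? The calculation finds a reaction energy in electronic energy between the minima at the two ends of the path at ωB97M-V/def2-TZVP//B3LYP-D3(BJ)/def2-SVP in the gas phase that comes to 26.3 kcal/mol. How high is the climb? Crossing the four-atom ring costs a barrier of 60.9 kcal/mol in electronic energy above the minimum at the reactant end of the path at ωB97M-V/def2-TZVP//B3LYP-D3(BJ)/def2-SVP in the gas phase. The blind forecast of 48.0 kcal/mol for the barrier in electronic energy above the minimum at the reactant end of the path at ωB97M-V/def2-TZVP//B3LYP-D3(BJ)/def2-SVP in the gas phase came out 12.9 kcal/mol too low.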